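`C[CH:2]=[N+:4]=[N-:1].CCO[C:8](C)=[CH2:3]`

Two bonds have to be made here, C2-C3 and N1-C8, and we write them into the reaction as drawn: `C[CH:2]=[N+:4]=[N-:1].CCO[C:8](C)=[CH2:3]>>CCO[C@:8]1(C)[N:1]=[N:4][C@H:2](C)[CH2:3]1`. As drawn, from left to right, this step is a 1,3-dipolar cycloaddition of a diazo compound to an alkene.

Let us read the drawing slowly, from the left. In the diazo compound, C2 carries a methyl group and a hydrogen and is joined to N4, the central nitrogen with the formal positive charge, and N1 is the terminal nitrogen with the formal negative charge. In the alkene, C3 is the methylene end, and C8 carries a methyl group and an ethoxy group, joined through its oxygen.

Now the right side. We count around the ring: N1, N4, C2, C3 and C8 make a ring of five atoms. C2 stays joined to N4 and C3 stays joined to C8, and each of these two links drops to a single bond as drawn. C2 keeps its methyl group, C8 keeps its methyl and ethoxy groups, and both carbons are stereocentres in the drawn structure.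

The drawing leaves three matters open for us: where the transition state lies on the path, how high it stands, and what energy separates the two ends. We fix our terms on the board. By bond order is meant the Wiberg bond order in the IAO basis, by charge the IAO charge. Unless something else is named, an energy here is an electronic energy at B3LYP-D3(BJ)/def2-SVP in the gas phase and a barrier is counted from the complex of the two partners.

We walk from the reactant end and keep our eyes on C2-C3 and N1-C8: in the calculation, the point at 1% of the stretch of the path in which the bonds change has an electronic energy at B3LYP-D3(BJ)/def2-SVP in the gas phase of 10.7 kcal/mol above the complex of the two partners, with 2.63 Å for C2-C3 (bond order 0.06), 2.68 Å for N1-C8 (0.05).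

Where does the transition state lie along this stretch? 32% of the stretch of the path in which the bonds change lies before the transition state.

How high does it stand? Here we have a barrier of 19.6 kcal/mol at B3LYP-D3(BJ)/def2-SVP in the gas phase, in electronic energy, above the complex of the two partners. Beside it stands a barrier of 21.4 kcal/mol at ωB97M-V/def2-TZVP//B3LYP-D3(BJ)/def2-SVP in the gas phase, in electronic energy, above the complex of the two partners.

How far have the forming bonds come at that saddle point, counted in bond order? The two forming bonds have made 30% of their change in bond order at the transition state, on average: by that measure (under 40% early, over 60% late) it is early; where it lies on the way, in per cent of the stretch, is another measure. The path has a single stage.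

Then we turn again to C2-C3 and N1-C8, and to the ring of atoms we counted on the right side of the board: here the point at 77% of the stretch of the path in which the bonds change has an electronic energy at B3LYP-D3(BJ)/def2-SVP in the gas phase of 9.1 kcal/mol below the complex of the two partners, with 1.65 Å for C2-C3 (bond order 0.92), 1.98 Å for N1-C8 (0.66).

The point at 77% of that stretch is not the path's end: its energy stands 19.8 kcal/mol above the minimum at the product end of the path. The calculation finds a reaction energy of -28.9 kcal/mol at B3LYP-D3(BJ)/def2-SVP in the gas phase, in electronic energy, between the minima at the two ends of the path. This step's reaction energy is better taken from ωB97M-V/def2-TZVP, which on the same geometries gives -37.6 kcal/mol.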